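`C[C:4](=[CH2:8])[O:9][CH2:6]/[CH:5]=[CH:1]/Cl>>C[C:4]([CH2:8][C@H:1](Cl)[CH:5]=[CH2:6])=[O:9]`

`C[C:4](=[CH2:8])[O:9][CH2:6]/[CH:5]=[CH:1]/C>>C[C:4]([CH2:8][C@@H:1](C)[CH:5]=[CH2:6])=[O:9]`

The two reactions shown share their class: either one, taken from left to right as drawn, is a Claisen-type [3,3]-sigmatropic rearrangement of an allyl vinyl or allyl aryl ether, sulfide or amine.

In the chloro member and the methyl member alike, the left-hand side is an open-chain ether: O9 joins C6 to C4, C4 is doubly bonded to the methylene end C8 and carries a methyl group, and C6 is bonded to C5, which is doubly bonded to C1. The right-hand side of both is a ketone with O9 as the carbonyl oxygen on C4, and with C5 and C6 forming a vinyl end. C8-C1 is the new bond, and O9-C6 breaks. C4-O9 rises to a double bond, as does C6-C5; C8-C4 drops to a single bond, as does C5-C1. The group that is changed stands on C1, an atom whose bonds change: a chlorine atom in the chloro member, a methyl group in the methyl member. On the left-hand side, C1 is an alkene carbon bearing that group; on the right-hand side, it is a saturated carbon bonded to C8, C5, hydrogen and that group.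

At neither level is a structure relaxed again: reactants and products stand as optimised at B3LYP-D3(BJ)/def2-SVP; what is compared throughout is the electronic reaction energy in the gas phase; which member has the lower, that is the more negative, reaction energy is said only for differences above 1.0 kcal/mol; for both members the reaction energy is taken between the reactant and the product, each at its lowest located minimum, right-hand side less left-hand side.

The chloro member has a reaction energy of -17.1 kcal/mol at M06-2X/def2-TZVP, the methyl member one of -15.5 kcal/mol; the two differ by 1.6 kcal/mol, with the chloro member the lower.

The reaction energies at ωB97M-V/def2-TZVP are -20.1 kcal/mol (the chloro member) and -18.2 kcal/mol (the methyl member): the chloro member is lower in reaction energy by 1.9 kcal/mol.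

The difference, the methyl member's reaction energy less the chloro member's, is what a formal exchange would cost or give: the methyl member's reaction forwards together with the chloro member's backwards.

The shifts from M06-2X/def2-TZVP to ωB97M-V/def2-TZVP are -3.0 kcal/mol (the chloro member) and -2.7 kcal/mol (the methyl member); with its sign, the difference is +1.6 kcal/mol before and +1.9 kcal/mol after the change, 0.3 kcal/mol apart.

For 1,459 pairs from 1,490 reactions of the class, the median shift of a reaction energy is 2.6 kcal/mol in size, the median change of a difference 0.3 kcal/mol; eight in ten differences change by 0.5 kcal/mol or less; for the 1,037 pairs that can be ranked at M06-2X/def2-TZVP, the ranking at ωB97M-V/def2-TZVP is the same in 982, reversed in none and too close to call in 55; this pair is part of that count.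

If the pair is a new one of this class, the difference at M06-2X/def2-TZVP is kept as the estimate at ωB97M-V/def2-TZVP, with 0.5 kcal/mol either way covering eight cases out of ten; the lower member stays the lower in 982 of 1,037 pairs that can be ranked; the 0.3 kcal/mol of a difference compares with 2.6 kcal/mol for a reaction energy on its own: at least double; the 0.5 kcal/mol reflects how the differences scatter, not how accurate either level is.

The rule, applied to this pair, misses by 0.3 kcal/mol, within the 0.5 kcal/mol allowed; and the chloro member keeps the lower reaction energy from M06-2X/def2-TZVP to ωB97M-V/def2-TZVP.

How often such an estimate holds was counted on some computed cases of the class; for further cases it may hold less often.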